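`COC(=O)c1ccc([C@@H:7]([F:5])[CH2:8][SiH3:6])cc1>>COC(=O)c1ccc([CH:7]=[CH2:8])cc1.[F:5][SiH3:6]`

`c1cc([C@@H:7]([F:5])[CH2:8][SiH3:6])ccn1>>[F:5][SiH3:6].c1cc([CH:7]=[CH2:8])ccn1`

The two reactions drawn here belong to one class: read from left to right, each is a four-centre beta-elimination of a 2-substituted ethylsilane.

Same in both: a two-carbon chain where C7 carries fluorine F5 and one hydrogen, and its neighbour C8 carries two hydrogens and a silyl group with silicon Si6. So fluorine and silicon stand on adjacent carbons, and F5, Si6, C8 and C7 are the four reacting atoms. The 4-(methoxycarbonyl)phenyl member and the 4-pyridyl member have identical bond changes, so I write them once. Si6-F5 forms. Si6-C8 breaks. C7-F5 breaks. C8-C7 rises to a double bond.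

The one changed group sits directly on C7, an atom that loses a bond. In the 4-(methoxycarbonyl)phenyl member it is a benzene ring with a methyl ester on the ring carbon opposite the attachment point. In the 4-pyridyl member it is a pyridine ring, attached through the carbon opposite its nitrogen. Both rings have six atoms. The ester and the ring nitrogen are each several bonds away from C7, and neither ring has a bond that forms or breaks.

Each reaction gives two products: fluorosilane, holding F5 and Si6, and an alkene in which C7 and C8 form a vinyl group on the intact ring.

For either member a barrier is the height above the reactant at its lowest located minimum; two barriers that lie 1.0 kcal/mol or less apart count as too close to call; all barriers here are electronic energies in the gas phase; each structure is the one optimised at B3LYP-D3(BJ)/def2-SVP, whatever the level of its energy.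

At B3LYP/def2-SVP the barrier is 31.9 kcal/mol for the 4-(methoxycarbonyl)phenyl member and 33.6 kcal/mol for the 4-pyridyl member; between the two lies a gap of 1.7 kcal/mol, the 4-(methoxycarbonyl)phenyl member being the lower.

The 4-(methoxycarbonyl)phenyl member comes to a barrier of 32.2 kcal/mol at B3LYP-D3(BJ)/def2-SVP, the 4-pyridyl member to one of 33.5 kcal/mol; the gap is 1.3 kcal/mol, and the lower barrier is the 4-(methoxycarbonyl)phenyl member's.

Set against B3LYP/def2-SVP, B3LYP-D3(BJ)/def2-SVP moves the 4-(methoxycarbonyl)phenyl member's barrier by +0.3 kcal/mol and the 4-pyridyl member's by -0.1 kcal/mol; with its sign, as the 4-pyridyl member's barrier less the 4-(methoxycarbonyl)phenyl member's, the gap reads +1.7 kcal/mol and then +1.3 kcal/mol: a move of 0.4 kcal/mol.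

Over 174 counted pairs, made of 131 reactions of this class, a gap moves by 0.4 kcal/mol in the median where a barrier moves by 0.4 kcal/mol (sizes alone), and by 0.8 kcal/mol or less in eight pairs of ten; 136 of the pairs have a gap that is called at B3LYP/def2-SVP: at B3LYP-D3(BJ)/def2-SVP the order is kept in 131 of these, turned round in none and too close to call in 5; this pair is among those counted.

Should a further pair of this class come up, carry the gap over from B3LYP/def2-SVP to B3LYP-D3(BJ)/def2-SVP unchanged and allow 0.8 kcal/mol, which covers eight cases of ten; the barriers themselves move no further in this class: 0.4 kcal/mol in the median against 0.4 kcal/mol; what is counted is what the change of level does to a pair's gap, not the error of either level.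

This pair's own move of the gap, 0.4 kcal/mol, lies within the 0.8 kcal/mol that covers eight cases of ten; and the order stands: the lower barrier is the 4-(methoxycarbonyl)phenyl member's at B3LYP/def2-SVP and at B3LYP-D3(BJ)/def2-SVP.

How often such an estimate holds was counted on some computed cases of the class; for further cases it may hold less often.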